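`C[Si](C)(C)C[n:7]1[n:9][n:1][c:5](C)[n:6]1`

Two bonds have to break, C5-N1 and N7-N9, and two have to gain bond order, C5-N6 and N9-N1, in `C[Si](C)(C)C[n:7]1[n:9][n:1][c:5](C)[n:6]1>>C[Si](C)(C)C[N-:7][N+:6]#[C:5]C.[N:1]#[N:9]`. As drawn, from left to right, this step is a loss of dinitrogen from a 2,5-disubstituted tetrazole to a nitrile imine.

Nothing new joins two atoms that were unbonded in the reactant, and the whole change stays inside one ring. The tetrazole `C[Si](C)(C)C[n:7]1[n:9][n:1][c:5](C)[n:6]1` is a five-membered ring of four nitrogens and one carbon, read round as N7, N9, N1, C5, N6, carrying no formal charges as drawn. Two ring atoms bear substituents. N7 bears a methylene group, and that methylene carbon is joined to a silicon atom with three methyl groups on it. C5 bears a methyl group. N9, N1 and N6 bear nothing beyond their ring neighbours. Going round the ring from N7 to C5 there are two routes: one through N6 alone, the other through N9 and N1.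

C5-N1 and N7-N9 are the two ring bonds that flank the N9 and N1 pair, so breaking both cuts that pair out of the ring as one molecule, dinitrogen `[N:1]#[N:9]`, and N9-N1 is its triple bond. What remains is the open chain `C[Si](C)(C)C[N-:7][N+:6]#[C:5]C`, with the ring gone. Its new feature is the triple bond C5-N6, with a formal positive charge on N6 and a formal negative charge on N7, so the chain is neutral overall. The silicon-bearing methylene group stays on N7, and the methyl group stays on C5.

B3LYP-D3(BJ)/def2-SVP, gas phase, for energies, geometries and harmonic frequencies alike; in this class one molecule passes through the saddle point, and both barriers count from the reactant at its lowest located minimum. Added here is the change in zero-point energy, the energy that a molecule's vibrations keep even at absolute zero. A correction of -3.8 kcal/mol leads from 45.3 kcal/mol in electronic energy to 41.5 kcal/mol with zero-point energy. 197 reactions of the class are counted: their median correction is -3.7 kcal/mol, and four of five run from -3.9 kcal/mol to -3.6 kcal/mol. Taking 3.7 kcal/mol off the electronic barrier of each of these reactions gave the one with zero-point energy to within 0.2 kcal/mol in at least four cases in five: the margin to keep. What the median correction gives here, 41.6 kcal/mol, misses the computed 41.5 kcal/mol by 0.1 kcal/mol: inside the margin.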